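Exam question: how far apart do the barriers of this step lie in two kinds of calculation, does the step go with its class, and what is to be allowed for on a next step of that class?

The step is `N=[C:6]=[CH2:4].C/C=[CH:8]/[NH2:5]>>[H]/N=[CH:6]\[CH3:4].CC=[C:8]=[NH:5]`: in the ketenimine `[CH2:4]=[C:6]=N`, C4 is a methylene end and C6 bears an imine nitrogen with its hydrogen, while in the enamine `C/C=[CH:8]/[NH2:5]`, C8 carries H8 and the amino nitrogen N5, and next to C8 stands a vinyl carbon with a methyl group. Two carbon-hydrogen bonds form, a carbon-hydrogen bond breaks, a hydrogen-nitrogen bond breaks, a carbon-nitrogen single bond becomes a double bond and a carbon-carbon double bond becomes a single bond: this step and the other members of its class, steps that start from two molecules, taken from a public data set and computed anew, share this pattern of bonds. The class takes in which changing bonds share an atom and leaves out all else in a structure; in size the members go up to 10 non-hydrogen atoms.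

H8 shifts from C8 to C6: H8-C8 breaks and C6-H8 forms. H5 shifts from N5 to C4: H5-N5 breaks and C4-H5 forms. At the saddle point the reacting atoms form a ring of six atoms. C4-C6 drops to a single bond, and N5-C8 rises to a double bond. New in the imine `[H]/N=[CH:6]\[CH3:4]` are the former H8 on C6 and a methyl group at C4; the new ketenimine `CC=[C:8]=[NH:5]` has C8 bare of hydrogen and N5 bearing a single one.

On geometries from B3LYP-D3(BJ)/def2-SVP throughout: electronic energies in the gas phase, with barriers from the separated molecules. 48.2 kcal/mol at B3LYP-D3(BJ)/def2-SVP, 58.7 kcal/mol at ωB97M-V/def2-TZVP: this step's barrier moves by +10.5 kcal/mol between the two. In its class, 62 steps computed alike, the same change comes to +10.6 kcal/mol in the median and to between +9.3 kcal/mol and +12.2 kcal/mol in eight of ten: this step lies inside that span. Take the barrier at B3LYP-D3(BJ)/def2-SVP of a next step computed alike and add the median of its class; the barrier at ωB97M-V/def2-TZVP should lie within 1.6 kcal/mol of that: it held in eight of ten or more of these steps. Taken as it is, this step's barrier at B3LYP-D3(BJ)/def2-SVP misses the one at ωB97M-V/def2-TZVP by 10.5 kcal/mol; with the median added it reads 58.8 kcal/mol and misses by 0.1 kcal/mol: within the allowance. This step belongs to the 62 steps counted.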